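Start with what the two paths share, and keep the drawing in front of you. Both begin from the same pair of molecules: the sulfine `O=C(C(F)(F)F)/[CH:8]=[S+:6]/[O-:1]` and the alkyne `CC(=O)OCC[C:9]#[CH:4]`. In the sulfine, C8 carries one hydrogen and the trifluoroacetyl group and is double-bonded to S6. S6 in turn carries O1, drawn with a positive charge on sulfur and a negative charge on oxygen. In the alkyne, C4 is the end carbon with its hydrogen, and C9 is the substituted carbon, carrying a two-carbon chain that ends in the acetate ester.

What has to happen to these atoms? C8 and O1 are the two ends of the unit C8, S6, O1, and each of them needs a new bond to the alkyne. Each product is a ring of five atoms: C8, S6, O1, C4 and C9. In both products C8-S6 drops to a single bond, and C9-C4, drawn triple at the start, stands as a double bond.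

So where is the fork? The alkyne has two different ends, and you can join C8 to either of them. Here is the first branch: `O=C(C(F)(F)F)/[CH:8]=[S+:6]/[O-:1].CC(=O)OCC[C:9]#[CH:4]>>CC(=O)OCC[C:9]1=[CH:4][O:1][S:6][C@H:8]1C(=O)C(F)(F)F`. The substituted carbon at carbon path: this sulfine has two forms, and this step starts from the one with the larger group on carbon across from the oxygen; its barrier and reaction energy count from that form alone. On this branch C8-C9 forms and O1-C4 forms, and the product is `CC(=O)OCC[C:9]1=[CH:4][O:1][S:6][C@H:8]1C(=O)C(F)(F)F`. The substituted carbon is now bonded to C8.

Now the second branch: `O=C(C(F)(F)F)/[CH:8]=[S+:6]/[O-:1].CC(=O)OCC[C:9]#[CH:4]>>CC(=O)OCC[C:9]1=[CH:4][C@@H:8](C(=O)C(F)(F)F)[S:6][O:1]1`. The substituted carbon at oxygen path: this sulfine has two forms, and this step starts from the one with the larger group on carbon across from the oxygen; its barrier and reaction energy count from that form alone. Here C8-C4 forms and O1-C9 forms, and the product is `CC(=O)OCCC1=C[C@@H](C(=O)C(F)(F)F)SO1`. The substituted carbon is now bonded to oxygen.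

The bonds are different, and the questions are open. What does each transition state look like, and what barrier belongs to each branch?

Begin with the shape. In the optimised structures of both branches the reacting atoms form a ring of five atoms. Both are s-cis: the non-reacting carbonyl group on C8 has its oxygen on the same side of its bond to C8 as the double bond C8-S6.

You also need a measure for bonds on the way to forming: bond orders are Wiberg bond orders in the IAO basis, at B3LYP-D3(BJ)/def2-SVP. Take the first branch again. C8-C9 stands at 34% of its change in bond order at the transition state of the substituted carbon at carbon path, and O1-C4 stands at 33% of its change in bond order. Then turn to the second branch. C8-C4 stands at 41% of its change in bond order at the transition state of the substituted carbon at oxygen path, and O1-C9 stands at 27% of its change in bond order.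

How high are these two saddle points? The setting, unless another is named: electronic energy, ωB97M-V/def2-TZVP//B3LYP-D3(BJ)/def2-SVP, the gas phase, with a barrier measured from the separated molecules. Set side by side, from the substituted carbon at oxygen path to the substituted carbon at carbon path the barrier in electronic energy above the separated molecules at ωB97M-V/def2-TZVP//B3LYP-D3(BJ)/def2-SVP in the gas phase goes up by 4.3 kcal/mol, from 19.6 kcal/mol to 23.9 kcal/mol. As for the verdict, the substituted carbon at oxygen path is favoured over the substituted carbon at carbon path, of the paths computed.

What about the products of the two branches? The first branch comes to a reaction energy of -53.9 kcal/mol in electronic energy between the separate, relaxed molecules of the two sides at ωB97M-V/def2-TZVP//B3LYP-D3(BJ)/def2-SVP in the gas phase on the substituted carbon at carbon path. The second branch comes to a reaction energy of -54.9 kcal/mol in electronic energy between the separate, relaxed molecules of the two sides at ωB97M-V/def2-TZVP//B3LYP-D3(BJ)/def2-SVP in the gas phase on the substituted carbon at oxygen path.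

What sets the two transition states apart? Ask one thing at a time, beginning with where they stand on the way from reactants to products: the transition state is early in both paths. How much bond change has happened by then? The mean share of their change in bond order that the two forming bonds have made at the transition state of the substituted carbon at oxygen path, 34%, and that at the transition state of the substituted carbon at carbon path, 34%, are about the same. And how evenly do the two new bonds share that change? The synchronicity at the transition state of the substituted carbon at carbon path, 0.99, is larger than that at the transition state of the substituted carbon at oxygen path, 0.80. C8-C9 and O1-C4 are about equally far along at the transition state of the substituted carbon at carbon path.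

Here is a further pair of barriers for you to set beside those you have seen: the barrier in electronic energy above the separated molecules at B3LYP-D3(BJ)/def2-SVP in the gas phase on the substituted carbon at carbon path, 10.8 kcal/mol, is higher than that on the substituted carbon at oxygen path, 6.4 kcal/mol.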